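`CC(C)/[CH:9]=[S+:2]/[O-:6].COC(OC)[C:7]#[CH:1]>>COC(OC)[C:7]1=[CH:1][O:6][S:2][C@H:9]1C(C)C`

`CC(C)/[CH:9]=[S+:2]/[O-:6].C[Si](C)(C)[C:7]#[CH:1]>>CC(C)[C@H:9]1[S:2][O:6][CH:1]=[C:7]1[Si](C)(C)C`

Taken from left to right as drawn, the one reaction is a 1,3-dipolar cycloaddition of a sulfine (a thiocarbonyl oxide) to an alkyne and so is the other.

Both reactions start from one and the same sulfine, in which C9 carries an isopropyl group and a hydrogen and is double-bonded to S2, with S2 bearing O6; S2 is drawn with a positive and O6 with a negative formal charge. Its partner on the left-hand side is in each case a terminal alkyne, with C1 carrying hydrogen and joined by a triple bond to C7. On the right-hand side of each reaction stands one neutral molecule with a ring of five atoms, running C7, C1, O6, S2, C9 and back to C7. Two bonds form, in both reactions alike: C9-C7 and O6-C1. C9-S2 drops to a single bond, C7-C1 goes from triple to double, and no link between two atoms is gone. The one group that is changed sits on C7, an atom whose bonds change: the dimethoxymethyl member has there a carbon bearing a hydrogen and two methoxy groups, the trimethylsilyl member a silicon bearing three methyl groups. On the right-hand side the group is still on C7, now a ring atom with C9 and C1 as neighbours.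

Neither the kind of energy nor the medium changes: each number is an electronic reaction energy in the gas phase; which member has the lower, that is the more negative, reaction energy is said only for differences above 1.0 kcal/mol; the same structures, those optimised at B3LYP-D3(BJ)/def2-SVP, are used at both levels; right-hand side less left-hand side, taken between the separate, relaxed molecules of the two sides: that is either member's reaction energy.

The dimethoxymethyl member's reaction energy at B3LYP-D3(BJ)/def2-SVP amounts to -70.9 kcal/mol, the trimethylsilyl member's to -62.8 kcal/mol, so that the dimethoxymethyl member lies 8.1 kcal/mol lower.

At ωB97M-V/def2-TZVP the dimethoxymethyl member shows a reaction energy of -56.5 kcal/mol, the trimethylsilyl member one of -48.3 kcal/mol; the dimethoxymethyl member's reaction energy is the lower of the two, by 8.2 kcal/mol.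

Subtracting the dimethoxymethyl member's reaction energy from the trimethylsilyl member's gives the energy of a formal exchange: the trimethylsilyl member's reaction forwards, the dimethoxymethyl member's backwards.

On going from B3LYP-D3(BJ)/def2-SVP to ωB97M-V/def2-TZVP the reaction energy of the dimethoxymethyl member shifts by +14.4 kcal/mol, the one of the trimethylsilyl member by +14.5 kcal/mol; the difference reads +8.1 kcal/mol at B3LYP-D3(BJ)/def2-SVP and +8.2 kcal/mol at ωB97M-V/def2-TZVP and so changes by 0.1 kcal/mol.

For 566 pairs from 461 reactions of the class, 0.6 kcal/mol is the median size of a difference's change, 11.6 kcal/mol that of a reaction energy's shift; in eight pairs out of ten the change is 1.8 kcal/mol or less; 435 pairs can be ranked at B3LYP-D3(BJ)/def2-SVP, and at ωB97M-V/def2-TZVP the ranking is unchanged in 374, reversed in none and lost, as too close, in 61; this pair was itself counted.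

On a further pair from this class, no correction is applied: the difference at B3LYP-D3(BJ)/def2-SVP is taken over at ωB97M-V/def2-TZVP, and eight times out of ten that misses by 1.8 kcal/mol or less; the lower member stays the lower in 374 of 435 pairs that can be ranked; one reaction energy alone shifts by 11.6 kcal/mol in the median, at least double the 0.6 kcal/mol of a difference; whether either level is right in itself, these counts do not say.

Carried over unchanged, this pair's difference would be off by 0.1 kcal/mol, within the 1.8 kcal/mol allowed; the dimethoxymethyl member stays the lower member, at B3LYP-D3(BJ)/def2-SVP and at ωB97M-V/def2-TZVP.

How often such an estimate holds was counted on some computed cases of the class; for further cases it may hold less often.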